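`O=C(C(F)(F)F)[C@@H:10]1[CH2:3][C@@H:1]2[CH:8]=[CH:2][C@H:4]1[CH:9]=[CH:5]2>>O=C(C(F)(F)F)[CH:10]=[CH2:3].[cH:1]1[cH:8][cH:2][cH:4][cH:9][cH:5]1`

`Clc1cccc([C@H:10]2[CH2:3][C@H:1]3[CH:8]=[CH:2][C@@H:4]2[CH:9]=[CH:5]3)c1>>Clc1cccc([CH:10]=[CH2:3])c1.[cH:1]1[cH:8][cH:2][cH:4][cH:9][cH:5]1`

The two reactions drawn here belong to one class: read from left to right, each is a retro-Diels-Alder loss of an alkene from a bicyclooctadiene to an arene.

The single change between the two structures is the group on C10: a trifluoroacetyl group in the trifluoroacetyl member, a 3-chlorophenyl group in the 3-chlorophenyl member. The remaining skeleton is the same in both reactants. Its bridgehead carbons, C1 and C4, are joined by three bridges of two carbons each: C8-C2 and C9-C5, each drawn as a double bond, and the saturated bridge of C3 and C10. C3 is a methylene carbon, and C10 carries one hydrogen and the varied group. In the trifluoroacetyl member, a carbonyl carbon is bonded to C10, and that carbonyl carbon also bears a trifluoromethyl group. In the 3-chlorophenyl member, a benzene ring is bonded to C10 through one ring carbon, with chlorine in the meta position to that carbon.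

In both reactions, C1-C3 breaks and C4-C10 breaks. C10-C3 rises to a double bond, and C1, C8, C2, C4, C9 and C5 end as the benzene ring, the product common to both reactions. The varied group stands directly on a reacting atom: C10 is one end of the breaking C4-C10 bond and one end of the new double bond. The other product is an alkene that carries the group of its member on C10 and has C3 as its methylene end.

Every barrier below is an electronic energy in the gas phase; no structure is optimised anew for either level: the geometries are those of B3LYP-D3(BJ)/def2-SVP; both members' barriers are counted from the reactant at its lowest located minimum; a gap is called only where it is larger than 1.0 kcal/mol.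

At M06-2X/def2-TZVP, the trifluoroacetyl member has a barrier of 23.4 kcal/mol and the 3-chlorophenyl member one of 28.0 kcal/mol: the two lie 4.6 kcal/mol apart, and the trifluoroacetyl member has the lower barrier.

At ωB97M-V/def2-TZVP the calculation gives 26.8 kcal/mol for the trifluoroacetyl member and 31.8 kcal/mol for the 3-chlorophenyl member: the trifluoroacetyl member has the lower barrier, by 5.0 kcal/mol.

The change from M06-2X/def2-TZVP to ωB97M-V/def2-TZVP moves the trifluoroacetyl member's barrier by +3.4 kcal/mol and the 3-chlorophenyl member's by +3.8 kcal/mol; the gap between the two, counted as the 3-chlorophenyl member's barrier less the trifluoroacetyl member's, changes from +4.6 kcal/mol to +5.0 kcal/mol, by 0.4 kcal/mol.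

Over 86 counted pairs, made of 83 reactions of this class, by size, the median move is 3.2 kcal/mol for a barrier and 0.1 kcal/mol for a gap, and eight gaps of ten move by 0.3 kcal/mol or less; of the 38 pairs whose gap is called at M06-2X/def2-TZVP, the order at ωB97M-V/def2-TZVP is the same in 35, the reverse in none and too close to call in 3; this pair is among those counted.

If a further pair of this class is in question, what the gap is at M06-2X/def2-TZVP serves as the estimate at ωB97M-V/def2-TZVP, and eight of ten stay within 0.3 kcal/mol of that; against a gap's 0.1 kcal/mol, a barrier's own median move is 3.2 kcal/mol: twice as much or more; what is counted is what the change of level does to a pair's gap, not the error of either level.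

With 0.4 kcal/mol, the move of this pair's gap lies beyond the allowance of 0.3 kcal/mol; the order of the two holds, with the trifluoroacetyl member the lower at M06-2X/def2-TZVP as at ωB97M-V/def2-TZVP.

How often such an estimate holds was counted on some computed cases of the class; for further cases it may hold less often.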